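Which bonds have to be made and broken, atom by atom, in `C1CCC([C:6]([CH:5]=[C:3]=[O:10])=[O:7])C1.FC(F)(F)[CH:2]=[O:4]>>FC(F)(F)[C@H:2]1[O:7][C:6](C2CCCC2)=[CH:5][C:3](=[O:10])[O:4]1`?

As drawn, from left to right, this step is a [4+2] cycloaddition of an alpha-oxoketene with a carbonyl compound to a 1,3-dioxin-4-one.

O7-C2 and C3-O4 are the two bonds to make, and each of them joins the two molecules. No atom leaves its partner in this step, so the breaking happens inside multiple bonds: C2-O4 drops to a single bond, O7-C6 drops to a single bond and C5-C3 drops to a single bond, while C6-C5 rises to a double bond.

Start on the left with the alpha-oxoketene. Its chain runs from O10 through C3 and C5 to C6: O10 is double-bonded to C3, C3 is double-bonded to C5, and C5 carries one hydrogen and is singly bonded to C6. C6 is a ketone carbon, double-bonded to O7, and its remaining substituent is a cyclopentyl group. The other molecule is trifluoroacetaldehyde, with C2 double-bonded to O4; C2 carries one hydrogen and the trifluoromethyl group.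

The right side is one molecule, and besides its cyclopentyl group it has a new ring of six atoms. In that ring, O7 links C6 to C2, and O4 links C2 to C3. C2 is drawn as a stereocentre, its four different substituents being the hydrogen, the trifluoromethyl group, O4 and O7. C6 and C5 are the two alkene carbons of the ring, and C5 is singly bonded to C3, which carries O10 as its carbonyl oxygen.

The energies are electronic, in the gas phase; reaction energies are differences between the separate, relaxed molecules of the two sides; the geometries come from B3LYP-D3(BJ)/def2-SVP and stay the same at both levels.

This step's reaction energy is -31.8 kcal/mol at B3LYP/def2-SVP and -36.7 kcal/mol at B3LYP-D3(BJ)/def2-SVP: a shift of -4.9 kcal/mol.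

In this class, with 473 steps counted, the median shift is -6.1 kcal/mol, with eight of ten between -7.6 kcal/mol and -4.3 kcal/mol; among those counted, this step lies inside that span.

For a further step in this class, take 6.1 kcal/mol off the value at B3LYP/def2-SVP, and the result estimates its reaction energy at B3LYP-D3(BJ)/def2-SVP, allowing 1.8 kcal/mol (how far the span above reaches from its median); it is the shift's spread that the margin measures: how near either level comes to the true value is another matter.

This step by the rule: -31.8 kcal/mol less 6.1 kcal/mol comes to -37.9 kcal/mol; the calculation at B3LYP-D3(BJ)/def2-SVP has -36.7 kcal/mol; the difference, 1.2 kcal/mol, is inside the margin.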